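The bonds to be made and broken are read from the labelled reaction `O=[C:6]1[C@@H:5]2[CH:11]=[C:9](C(F)(F)F)[C@H:8]([O:10]1)[CH:3]=[C:2]2c1cccs1>>O=[C:6]=[O:10].FC(F)(F)[c:9]1[cH:11][cH:5][c:2](-c2cccs2)[cH:3][cH:8]1`. As drawn, from left to right, this step is a retro-Diels-Alder loss of carbon dioxide from the bicyclic adduct of a 2-pyrone and an alkyne. C5-C6 and C8-O10 are the two bonds that break. The reactant is a bridged lactone: its six-membered carbocycle holds two carbon-carbon double bonds, and a bridge of two atoms, a carbonyl carbon and a ring oxygen, links opposite carbons of that ring. C5 and C8 are the bridgeheads, and each carries one hydrogen. C6, the carbonyl carbon of the bridge, is bonded to C5, and O10, the ring oxygen, is bonded to C8. C5 is also linked to C11 and C2, and C8 to C9 and C3. C11 is double-bonded to C9, and C2 to C3. C9 carries the trifluoromethyl group; C2 carries a thiophene ring, attached through the carbon next to sulfur; C11 and C3 each carry one hydrogen. One product is carbon dioxide, in which C6 keeps its carbonyl oxygen and O10-C6 rises to a double bond. The other product is a disubstituted benzene whose ring consists of the six carbons C2, C3, C8, C9, C11 and C5, with C9 and C2 para to each other. C5 and C8 are ring carbons there, with three bonded neighbours each, where the reactant gives them four, and the two stereocentres of the drawn reactant are gone. By reaction energy is meant the difference between the separate, relaxed molecules of the two sides; only the level of the energy changes: the geometries are those of B3LYP-D3(BJ)/def2-SVP; electronic energies in the gas phase are used throughout. This step's reaction energy reads -46.8 kcal/mol at B3LYP-D3(BJ)/def2-SVP and -43.7 kcal/mol at ωB97M-V/def2-TZVP, a shift of +3.1 kcal/mol. In this class, with 367 steps counted, the median shift is +3.6 kcal/mol and eight of ten fall between +3.0 kcal/mol and +4.4 kcal/mol; among those counted, this step lies inside that span. For a further step in this class, the class's rule gives its reaction energy at ωB97M-V/def2-TZVP as the one at B3LYP-D3(BJ)/def2-SVP plus 3.6 kcal/mol, give or take 0.8 kcal/mol, that span's farthest reach from its median; the margin tells how well the one level can stand in for the other in this class, not how accurate either is. This step by the rule: -46.8 kcal/mol plus 3.6 kcal/mol comes to -43.2 kcal/mol; at ωB97M-V/def2-TZVP the calculation gives -43.7 kcal/mol, 0.5 kcal/mol away, inside the margin.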